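Start with what the drawings alone can tell. In `[O-:9][N+:2]#[C:5]Cl` a chlorine sits on C5, C5 is joined to N2, and N2 carries the terminal oxygen O9. The two ends of this three-atom unit are C5 and O9. In `COC(=O)[C:1]1=[CH:4]CCC1=O` the ring has five atoms, and its double bond runs between C1 and C4. C1 bears the ester group and stands next to the ring ketone. C4 bears one hydrogen and stands next to a ring methylene.

What do the drawings leave open? They leave open which end meets which alkene carbon. That is the fork, and each branch forms two bonds. The methoxycarbonyl-bearing carbon at carbon path forms C5-C1 and O9-C4, and it ends in `COC(=O)[C@:1]12C(=O)CC[C@H:4]1[O:9][N:2]=[C:5]2Cl`. The methoxycarbonyl-bearing carbon at oxygen path forms C5-C4 and O9-C1, and it ends in `COC(=O)[C@:1]12[O:9][N:2]=[C:5](Cl)[C@H:4]1CCC2=O`. On either branch C1-C4 drops to a single bond, and C5-N2 drops from a triple to a double bond. Each product holds a new ring of five atoms: C1, C4, O9, N2 and C5.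

Which of the two has the lower barrier? The forecaster reasoned that the alkene would be electron-poor and that its empty orbital would be concentrated on C4. The forecaster thought that this electronic picture would draw O9 toward C4 and C5 toward C1. Against it the forecaster argued that C1 would be a hard place to reach, with the ester and the ring ketone already beside it. The forecaster reasoned that the small O9 would reach C1 more readily than C5 with its chlorine, and that C4 would be easy to approach. The forecaster judged that this objection would outweigh the electronic preference. The forecaster expected that the methoxycarbonyl-bearing carbon at oxygen path would have the lower barrier, and it guessed a figure for the gap.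

Any comparison of heights needs its footing fixed: what follows is electronic energy at ωB97M-V/def2-TZVP on geometries from B3LYP-D3(BJ)/def2-SVP in the gas phase wherever nothing else is named, with each barrier counted from the separated molecules. On the ordering of the two barriers, the blind forecast that the methoxycarbonyl-bearing carbon at oxygen path would have the lower barrier does not hold: the barrier in electronic energy above the separated molecules at ωB97M-V/def2-TZVP//B3LYP-D3(BJ)/def2-SVP in the gas phase on the methoxycarbonyl-bearing carbon at oxygen path, 7.8 kcal/mol, is higher than that on the methoxycarbonyl-bearing carbon at carbon path, 6.0 kcal/mol. The blind forecast of 2.5 kcal/mol for the gap by which the methoxycarbonyl-bearing carbon at oxygen path would lie below the other, both barriers taken in electronic energy above the separated molecules at ωB97M-V/def2-TZVP//B3LYP-D3(BJ)/def2-SVP in the gas phase, came out 4.3 kcal/mol too large.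

Two heights leave the transition states themselves unexamined. What do these saddle points look like? In both, the reacting atoms form a ring of five atoms, and a carbonyl group conjugated with the reacting double bond is s-cis to that bond. The next thing to pin down is what a bond order means here: the bond orders are of Wiberg's kind, in the IAO basis, at B3LYP-D3(BJ)/def2-SVP. With that fixed, how far along is each new bond?

Take the methoxycarbonyl-bearing carbon at carbon path: C5-C1 has covered 22% of the way to its product bond order at the transition state of the methoxycarbonyl-bearing carbon at carbon path, and O9-C4 has covered 28% of the way to its product bond order. On average the two forming bonds stand at 25% of their change in bond order. The methoxycarbonyl-bearing carbon at oxygen path forms a different pair of bonds, and they need the same scrutiny: C5-C4 has covered 29% of the way to its product bond order at the transition state of the methoxycarbonyl-bearing carbon at oxygen path, and O9-C1 has covered 16% of the way to its product bond order. On average the two forming bonds stand at 22% of their change in bond order.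

The sceptic's next demand is the gap itself: the methoxycarbonyl-bearing carbon at carbon path is favoured over the methoxycarbonyl-bearing carbon at oxygen path, of the paths computed, and the barrier in electronic energy above the separated molecules at ωB97M-V/def2-TZVP//B3LYP-D3(BJ)/def2-SVP in the gas phase of the methoxycarbonyl-bearing carbon at oxygen path lies 1.8 kcal/mol above that of the methoxycarbonyl-bearing carbon at carbon path.

What sets the two transition states apart? Overall progress is one candidate: the mean share of their change in bond order that the two forming bonds have made at the transition state of the methoxycarbonyl-bearing carbon at carbon path, 25%, and that at the transition state of the methoxycarbonyl-bearing carbon at oxygen path, 22%, are about the same. Position on the path is another: the transition state is early in both paths. Then there is the balance between the two forming bonds: the synchronicity at the transition state of the methoxycarbonyl-bearing carbon at carbon path, 0.89, is larger than that at the transition state of the methoxycarbonyl-bearing carbon at oxygen path, 0.69.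

Do the products differ as well? In the calculation, the reaction energy in electronic energy between the separate, relaxed molecules of the two sides at ωB97M-V/def2-TZVP//B3LYP-D3(BJ)/def2-SVP in the gas phase on the methoxycarbonyl-bearing carbon at oxygen path, -53.6 kcal/mol, is higher than that on the methoxycarbonyl-bearing carbon at carbon path, -54.7 kcal/mol.

One check on the method remains. What do the two barriers come to at the level of the geometries? The barrier in electronic energy above the separated molecules at B3LYP-D3(BJ)/def2-SVP in the gas phase on the methoxycarbonyl-bearing carbon at carbon path, 1.1 kcal/mol, and that on the methoxycarbonyl-bearing carbon at oxygen path, 1.9 kcal/mol, are about the same.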